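How high is the barrier of this step, given that one saddle point can be quoted as several different numbers?

Let us begin with the drawing: `C/[CH:2]=[CH:6]/[CH2:8][SiH2:5]c1cccc(F)c1>>C[C@@H:2]([CH:6]=[CH2:8])[SiH2:5]c1cccc(F)c1`. In the reactant, Si5 carries two hydrogens and an aryl ring with a fluorine in the meta position, and it sits on the methylene carbon C8. Next to C8 stands C6, and C6 is joined by a double bond to C2, which bears the methyl group. In the product Si5 sits on C2, and C6 and C8 make up a vinyl group at the end of the chain. So Si5-C2 forms and Si5-C8 breaks, while C6-C2 drops to a single bond and C8-C6 rises to a double bond. As drawn, from left to right, this step is a 1,3-silyl shift of an allylsilane.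

Your question splits into several. How high does the saddle point stand above the reactant? How does that number move from one kind of energy to the next? What do other levels give on the same geometries? And where does the step end?

We need common ground for the energies: barriers are counted from the reactant at its lowest located minimum; unless something else is named they are given in electronic energy, in the gas phase, at ωB97M-V/def2-TZVP//B3LYP-D3(BJ)/def2-SVP. For this saddle point the calculation gives a barrier of 49.2 kcal/mol in electronic energy above the reactant at its lowest located minimum at ωB97M-V/def2-TZVP//B3LYP-D3(BJ)/def2-SVP in the gas phase.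

Now go on from the bare electronic energy through the other kinds. With zero-point energy included, the step shows a barrier of 47.8 kcal/mol in electronic energy with zero-point energy above the reactant at its lowest located minimum at ωB97M-V/def2-TZVP//B3LYP-D3(BJ)/def2-SVP in the gas phase. Enthalpy brings a barrier of 47.5 kcal/mol in enthalpy above the reactant at its lowest located minimum at ωB97M-V/def2-TZVP//B3LYP-D3(BJ)/def2-SVP in the gas phase. The harmonic treatment of free energy yields a barrier of 48.7 kcal/mol in free energy (harmonic, 1 atm) above the reactant at its lowest located minimum at ωB97M-V/def2-TZVP//B3LYP-D3(BJ)/def2-SVP in the gas phase. Switching the standard state, the same treatment arrives at a barrier of 48.7 kcal/mol in free energy (harmonic, 1 M) above the reactant at its lowest located minimum at ωB97M-V/def2-TZVP//B3LYP-D3(BJ)/def2-SVP in the gas phase.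

The treatment of low modes after Grimme gives each vibration an entropy between that of a harmonic oscillator and that of a free rotor, the closer to the rotor the softer the vibration, while zero-point energy and enthalpy stay harmonic. That treatment yields a barrier of 48.3 kcal/mol in free energy (low modes after Grimme, 1 atm) above the reactant at its lowest located minimum at ωB97M-V/def2-TZVP//B3LYP-D3(BJ)/def2-SVP in the gas phase. With the other standard state, the step shows a barrier of 48.3 kcal/mol in free energy (low modes after Grimme, 1 M) above the reactant at its lowest located minimum at ωB97M-V/def2-TZVP//B3LYP-D3(BJ)/def2-SVP in the gas phase.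

Now keep the geometries and change the level. On the geometries optimised at B3LYP-D3(BJ)/def2-SVP, the saddle point's and those of the minima on both sides, the barrier in electronic energy above the reactant at its lowest located minimum in the gas phase comes to 51.6 kcal/mol at B3LYP-D3(BJ)/def2-SVP, 49.6 kcal/mol at M06-2X/6-311+G(d,p), 48.1 kcal/mol at M06-2X/def2-TZVP, 52.1 kcal/mol at ωB97X-D/6-311+G(d,p) and 49.2 kcal/mol at ωB97M-V/def2-TZVP. Take the geometry's own level as the reference: in electronic energy in the gas phase, the change from B3LYP-D3(BJ)/def2-SVP to M06-2X/6-311+G(d,p)//B3LYP-D3(BJ)/def2-SVP lowers the barrier, counted from the reactant at its lowest located minimum, by 2.0 kcal/mol. Against the same reference, in electronic energy in the gas phase, the change from B3LYP-D3(BJ)/def2-SVP to M06-2X/def2-TZVP//B3LYP-D3(BJ)/def2-SVP lowers the barrier, counted from the reactant at its lowest located minimum, by 3.5 kcal/mol. The third comparison runs alike: in electronic energy in the gas phase, the change from B3LYP-D3(BJ)/def2-SVP to ωB97X-D/6-311+G(d,p)//B3LYP-D3(BJ)/def2-SVP moves the barrier, counted from the reactant at its lowest located minimum, by 0.5 kcal/mol, which counts as about the same.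

Where does the step lead? The geometry's own level shows a 4.0 kcal/mol reaction energy in electronic energy between the minima at the two ends of the path at B3LYP-D3(BJ)/def2-SVP in the gas phase. The step carries a 3.5 kcal/mol reaction energy in electronic energy between the minima at the two ends of the path at ωB97M-V/def2-TZVP//B3LYP-D3(BJ)/def2-SVP in the gas phase.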